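The ring of atoms in which the bonds change is the place to begin. In `Cl/[CH:4]=[CH:9]/[CH:6]=[CH2:8].c1cc(C[CH:7]=[O:2])ccn1>>Cl[C@@H:4]1[CH:9]=[CH:6][CH2:8][O:2][C@@H:7]1Cc1ccncc1`, the reacting atoms at the saddle point form a ring of six, running C4, C9, C6, C8, O2, C7 and back to C4, and the transition state is endo. The step drawn here, read from left to right, is a hetero-Diels-Alder reaction of a diene with a heterodienophile.

The diene `[CH2:8]=[CH:6]/[CH:9]=[CH:4]/Cl` carries its chlorine on C4 and ends, at its other side, in the methylene carbon C8. The aldehyde `[O:2]=[CH:7]Cc1ccncc1` offers C7 and O2, and a methylene group joins C7 to the pyridine ring, which takes no part in the drawn bond changes. Two bonds form, C4-C7 and C8-O2. C7-O2 drops to a single bond, as do C4-C9 and C6-C8, while C9-C6 rises to a double bond. In the product, the chlorine-bearing C4 is bonded to C7, which holds the side chain with the pyridine ring, and O2 links C7 to C8.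

The saddle point and the minima on both sides were optimised at B3LYP-D3(BJ)/def2-SVP. The energies at M06-2X/6-311+G(d,p) and M06-2X/def2-TZVP are single points on those geometries. How far does the barrier of this one saddle point differ from level to level, and in which direction? How high does it stand at each level? As a convention, unless something else is named, barriers are counted from the separated molecules and given in electronic energy, in the gas phase, at B3LYP-D3(BJ)/def2-SVP.

The two single-point levels share a functional and differ in basis set, and they are taken here in that order. In electronic energy in the gas phase, the change from B3LYP-D3(BJ)/def2-SVP to M06-2X/6-311+G(d,p)//B3LYP-D3(BJ)/def2-SVP raises the barrier, counted from the separated molecules, by 4.9 kcal/mol. Turning to the second single-point level, in electronic energy in the gas phase, the change from B3LYP-D3(BJ)/def2-SVP to M06-2X/def2-TZVP//B3LYP-D3(BJ)/def2-SVP raises the barrier, counted from the separated molecules, by 7.4 kcal/mol. For the barriers themselves, on the geometries optimised at B3LYP-D3(BJ)/def2-SVP, the saddle point's and those of the minima on both sides, the barrier in electronic energy above the separated molecules in the gas phase comes to 15.9 kcal/mol at B3LYP-D3(BJ)/def2-SVP, 20.8 kcal/mol at M06-2X/6-311+G(d,p) and 23.3 kcal/mol at M06-2X/def2-TZVP.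

Now the reaction energies, from the two reactants to `Cl[C@@H]1C=CCO[C@@H]1Cc1ccncc1`. For the step as drawn, the calculation has a -29.4 kcal/mol reaction energy between the separate, relaxed molecules of the two sides, in electronic energy at B3LYP-D3(BJ)/def2-SVP in the gas phase. Beside that stands a -31.9 kcal/mol reaction energy between the separate, relaxed molecules of the two sides, in electronic energy at M06-2X/6-311+G(d,p)//B3LYP-D3(BJ)/def2-SVP in the gas phase. The third value is a -29.7 kcal/mol reaction energy between the separate, relaxed molecules of the two sides, in electronic energy at M06-2X/def2-TZVP//B3LYP-D3(BJ)/def2-SVP in the gas phase.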